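`FC=[C:6]=[O:2].O=[C:5]=[CH:7]Br`

Two bonds form in this step: C7-C6, which joins the two molecules carbon to carbon, and C5-O2, which joins them carbon to oxygen. In the same step C7-C5 drops to a single bond and C6-O2 drops to a single bond. Nothing leaves: every atom of the two starting molecules is still present in the product.

One molecule is fluoroketene, `FC=[C:6]=[O:2]`. Its chain of three heavy atoms runs from a carbon bearing fluorine and one hydrogen, through C6, to O2. C6 stands in the middle, with a double bond to each neighbour. The fluorine therefore sits next to a reacting atom and not on one.

The other molecule is bromoketene, `O=[C:5]=[CH:7]Br`. Here C5 stands in the middle, with a double bond to its own oxygen and a double bond to C7. C7 carries the bromine and one hydrogen, which puts the bromine directly on a reacting atom.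

The product is `O=[C:5]1[O:2]/[C:6](=C/F)[C@@H:7]1Br`. It holds a four-membered ring. Going round this ring, the atoms are C5, O2, C6 and C7, and C7 is bonded back to C5. C5 keeps its own oxygen outside the ring as a carbonyl group, and O2, which came from the fluoroketene, is now the ring oxygen beside it. C6 carries a double bond to a carbon outside the ring, and the fluorine and its hydrogen remain on that outer carbon. C7 is now a ring carbon with four different neighbours: C5, C6, the bromine and its hydrogen. The drawing fixes the geometry of the outer double bond and the configuration at C7.

This reaction's class has a card, which rests on 47 reactions of our own computing; each is, as drawn, a [2+2] cycloaddition of two ketenes to a 4-alkylidene beta-lactone (the diketene type), and has a path that joins its two ends; all of them pair two ketenes with at most one group each, and have a halogen as their varied group. Energies are electronic energies at ωB97M-V/def2-TZVP//B3LYP-D3(BJ)/def2-SVP in the gas phase; a barrier counts from the separated molecules. Eight of ten barriers of the card lie between 9.3 kcal/mol and 18.6 kcal/mol; the median is 13.7 kcal/mol. As an estimate for a member left out, the median of the others has a mean absolute error of 2.9 kcal/mol; for 40% of the members it lies within two kcal/mol. This reaction's own estimate, made without it, is 13.8 kcal/mol. Its calculated barrier is 12.3 kcal/mol. This barrier lies inside the span in which eight of ten of the card's barriers lie. At 1.5 kcal/mol too high, the estimate's miss is smaller than the card's mean error of 2.9 kcal/mol. At the saddle point, C7-C6 measures 1.64 Å to 1.92 Å in eight of ten of the card's reactions, 1.78 Å by the card's estimate and 1.81 Å in the calculation; C5-O2 measures 2.35 Å to 2.60 Å in eight of ten of the card's reactions, 2.44 Å by the card's estimate and 2.61 Å in the calculation. The saddle point is early, judged by how far the bond changes have come.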